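`C1CCC(C[CH:5]NC(=O)c2ccc(Cl)c(c2)-c2ccc(Cl)cc2)CC1.C([CH:8]=[CH2:3])(OC)=O`

A: The one bond to make is C5-C3, and the drawing breaks none: `C1CCC(C[CH:5]NC(=O)c2ccc(Cl)c(c2)-c2ccc(Cl)cc2)CC1.C([CH:8]=[CH2:3])(OC)=O>>C1C(C[C@H:5]([CH2:3][CH:8]C(OC)=O)NC(=O)c2cc(-c3ccc(Cl)cc3)c(Cl)cc2)CCCC1`. Between the two sides, C3-C8 becomes a single bond.

B: What sits on C5?

A: One hydrogen, the amide nitrogen and a methylene group carrying the cyclohexane ring. The amide carbonyl is bonded to a biaryl with two chlorines. C5 is the radical carbon of the substrate.

B: And on the alkene?

A: C3 is the terminal methylene of the methyl acrylate; C8 bears one hydrogen and the ester group. In the product the radical carbon is C8.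

A: What happens here is an attack of a carbon radical on an alkene that carries an acceptor group.

B: How close do C5 and C3 come at the transition state, and what has become of C3-C8 there?

A: The computed structure has C5-C3 measuring 2.26 Å at the saddle, beside C3-C8 of length 1.36 Å in the transition structure.

B: What are the lengths on either side of it?

A: For the alkene bond, the calculation finds C3-C8 at 1.33 Å at the start of the path and C3-C8 measuring 1.48 Å at the path's product end. The new bond shows C5-C3 at 1.56 Å at the product end of the path.

B: How large is the barrier?

A: For the energies, the zero is the complex of the two partners, in gas-phase free energy (1 atm, 298 K, Grimme's treatment of low modes). Both geometries and energies were produced by a neural network potential, OrbMol v2. The climb comes out as a 6.1 kcal/mol barrier. The start is one located arrangement of the partners, in one conformer, which need not be the lowest.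

B: And the energy balance of the step?

A: For this step, the computation gives a reaction energy of -14.8 kcal/mol, from the first minimum to the last. The potential approximates ωB97M-V in def2-TZVPD.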